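Consider the fragmentation `C[C:3](=O)[O:1][NH:8][OH:4]>>C[C:3](=O)[OH:4].[O:1]=[NH:8]`, in which the reactant `CC(=O)ONO` gives the two products `CC(=O)O` and `N=O`. How high is the barrier, and what is the reaction energy? The convention of the answer is the following one. The saddle point and the energies are the RGD1 data set's: electronic energies at B3LYP-D3/TZVP in the gas phase, each side as the set optimised it, each molecule on its own. The set assigned the saddle point to this reaction with a trained classifier and reports no path followed from it at a DFT level. Bond orders (Wiberg, IAO basis) and IAO charges are ours, at B3LYP-D3(BJ)/def2-SVP on the set's geometries.

The solution begins with the drawn structures. In the reactant the acyl carbon C3 is bonded to O1, O1 to N8, and N8 to the hydroxyl oxygen O4. In the products C3 carries O4 as its hydroxyl group, while O1 and N8 are joined by a double bond in a molecule of their own. Three bonds therefore have to be dealt with: C3-O4 forms, C3-O1 breaks and N8-O4 breaks. The four reacting atoms C3, O1, N8 and O4 form a ring of four atoms at the transition state.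

What do the two carbon-oxygen contacts look like in that ring? In the optimised structure, C3-O4 at the transition state, 1.91 Å, and C3-O1, 1.92 Å, are about the same. How far has each of the three bonds changed there? By the computed bond orders, C3-O4 has made 37% of its change in bond order at the transition state, C3-O1 has made 66% of its change in bond order, and N8-O4 has made 49% of its change in bond order. Where does that place the saddle point between the two sides? On average, as the calculation counts it, the saddle point is central.

How high does this four-membered arrangement lie? The calculation finds a 49.8 kcal/mol barrier above the reactant. How do the two sides compare in energy? The step comes out with a reaction energy of 4.1 kcal/mol. The back reaction, in which the two products recombine, has a 45.7 kcal/mol reverse barrier above the separate products.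

In short: a barrier of 49.8 kcal/mol above the reactant at B3LYP-D3/TZVP; a reaction energy of 4.1 kcal/mol at B3LYP-D3/TZVP.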